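At the reactant end of the path, every bond of the two molecules still stands as drawn in the left half of the reaction `CO[Si:2]OC.Clc1ccc([SiH3:1])cc1>>CO[SiH:2](OC)[SiH2:1]c1ccc(Cl)cc1`. The left-hand molecule is built around Si2, which carries two methoxy groups, each joined to it through oxygen; those two silicon-oxygen bonds are all the bonds that Si2 has as drawn. The second molecule is built around Si1, which carries three hydrogens, among them the named H1, and a benzene ring with a chlorine atom in the para position. As drawn, from left to right, this step is an insertion of a silylene into the Si-H bond of a hydrosilane.

Comparing the two sides of the drawing names the bonds at stake. Si2-Si1 forms, Si2-H1 forms and Si1-H1 breaks, so two bonds form and one breaks. H1 thus leaves Si1 and ends on Si2. On the right-hand side, Si2 has four bonds: two to oxygen, one to Si1 and one to the former H1. Si1 keeps its ring and its two remaining hydrogens, and these bonds stand on both sides of the drawing, as do those of the methoxy groups and the carbon-chlorine bond.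

The level is B3LYP-D3(BJ)/def2-SVP in the gas phase, the energies are given in electronic energy and a barrier is counted from the complex of the two partners, unless something else is named. Bond orders are Wiberg bond orders in the IAO basis. The atoms to watch along the path are Si2, Si1 and H1, and the three bonds to read are Si2-Si1, Si2-H1 and Si1-H1. 1% of the way along the stretch of the path in which the bonds change, the electronic energy at B3LYP-D3(BJ)/def2-SVP in the gas phase lies 7.4 kcal/mol above the complex of the two partners; Si2-Si1 measures 3.25 Å (bond order 0.07), Si2-H1 measures 2.61 Å (0.04), Si1-H1 measures 1.49 Å (0.92). The path has a single stage.

How high is the barrier? The climb comes out as a barrier of 32.6 kcal/mol at B3LYP-D3(BJ)/def2-SVP in the gas phase, in electronic energy, above the complex of the two partners. Beside it stands a barrier of 29.7 kcal/mol at ωB97M-V/def2-TZVP//B3LYP-D3(BJ)/def2-SVP in the gas phase, in electronic energy, above the complex of the two partners.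

Where along the stretch does the transition state lie? The transition state is reached at 56% of the stretch of the path in which the bonds change. How far have the three changing bonds come there? Early or late is judged here by the bond orders: on average the three forming and breaking bonds have come 58% of their way at the transition state (early under 40%, late over 60%), which makes it central; the place on the way, in per cent of the stretch, is a second measure. H1 now bridges Si1 and Si2, and the same three bonds are the ones to read. 56% of the way along the stretch of the path in which the bonds change, the electronic energy at B3LYP-D3(BJ)/def2-SVP in the gas phase lies 32.6 kcal/mol above the complex of the two partners; Si2-Si1 measures 2.42 Å (bond order 0.66), Si2-H1 measures 1.90 Å (0.42), Si1-H1 measures 1.68 Å (0.43). At 56% of that stretch the path is not yet at its end: the energy there lies 53.5 kcal/mol above the minimum at the product end of the path. The step has a reaction energy of -20.9 kcal/mol at B3LYP-D3(BJ)/def2-SVP in the gas phase, in electronic energy, between the minima at the two ends of the path.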